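Every bond stays in place across the step, and the end is drawn exactly as the start, with the same atoms bonded in the same order. Case A is `c12cnccc2c(-c2[cH:3][c:10]3c(o2)c(N)n[cH:7][c:1]3-[c:6]2[c:4]([CH3:2])n(C)n[cH:8]2)cs1`, and case B is `[CH3:13][c:20]1[c:16]([cH:14]ccc1)-[c:18]1[cH:17]ccc2[c:11]1[nH:12]c(c2CCCO)C(O)=O`. Each shows the passage of two joined aromatic rings through a common plane. All figures in this answer share a common origin. The neural network potential OrbMol v2 supplied both geometries and energies.

From the drawings alone, the likeness at the moving part is plain: in both molecules a bond between aromatic carbons links a ring holding a methyl group to a ring with a fused partner, and the turn carries the rings past each other along both edges. The difference lies in the rings themselves: C6 stands in a pyrazole ring with a methyl group on nitrogen and C1 in a pyridine ring fused to a furan, whereas C16 stands in a benzene ring and C18 in the benzene ring of an indole. The molecules differ in more than the groups next to the axis. Far from the axis, case A carries an amino group and a sulfur-containing pair of fused rings on the furan, and case B carries a carboxylic acid and a hydroxypropyl chain on the indole.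

Take case A first. Around C6-C1 of case A, C4 bears a methyl group, C8 bears a hydrogen, C10 belongs to a fused ring and C7 bears a hydrogen. Which atoms meet? Going through the plane brings C4 of case A past C7 and C8 past C10. How does the turn run? The twist about C6-C1 of case A goes from about 50° before the turn to 0° in the transition structure and to about 50° after the turn. The dihedral angle C4-C6-C1-C10 of case A measures 180° at the transition state. The meeting hydrogens sit at the edges: H2 belongs to the methyl group on C4, and H3 to the furan carbon bonded to C10. Where C4 of case A passes C7, H2···H7 closes to 2.17 Å at the transition state. Where C8 of case A passes C10, the nearest approach is H8···H3 at 1.96 Å. The frame around the axis can be followed as well. The angle C6-C1-C10 of case A reads 123° in the transition state, against 122° before the turn and 122° after the turn. C6-C1 of case A stays at 1.47 Å throughout. What does the turn cost? The zero is the first minimum, in gas-phase electronic energy. The calculation returns a 3.7 kcal/mol barrier for case A. A single starting conformer stands behind each barrier. The end minus the start of case A is 0.1 kcal/mol, too little to call one the lower.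

Case B follows in the same order. Of the four atoms beside the axis of case B, C20 bears a methyl group, C14 bears a hydrogen, C11 belongs to a fused ring and C17 bears a hydrogen. At the saddle point C20 of case B faces C17 and C14 faces C11. Before the turn the angle between the two ring planes of case B is about 65°, at the saddle point 3°, after the turn about 65°. The dihedral angle C20-C16-C18-C11 of case B is -176° in the transition state. Here H13 belongs to the methyl group on C20, and H12 sits on the indole nitrogen bonded to C11. On the edge where C20 of case B faces C17, the closest contact at the transition state is H13···H17 at 1.90 Å. Where C14 of case B passes C11, H14···H12 closes to 1.62 Å at the saddle. C16-C18 of case B goes from 1.49 Å before the turn to 1.50 Å at the saddle point and to 1.49 Å after the turn. The angle C14-C16-C18 of case B stays at 119° throughout. The turn requires a climb of 14.6 kcal/mol to the saddle point for case B. The end of case B lies at 0.0 kcal/mol against the start, which counts as level. Each molecule has a single computed transition state here, and more may exist. The method behind these figures has a stated target. The potential was fitted to ωB97M-V/def2-TZVPD. Set side by side, the climbs compare as follows. The barrier of case B is 10.9 kcal/mol higher than that of case A.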